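`c1c2c(c(c(Oc3ccccc3OCCn3ccc([nH]c3=O)=O)[cH:5][c:2]2[N:3]([CH3:1])[C:6](C=C)=[O:4])C)cc(c1)C#N`

The part that moves is the C6-N3 bond of this molecule: `c1c2c(c(c(Oc3ccccc3OCCn3ccc([nH]c3=O)=O)[cH:5][c:2]2[N:3]([CH3:1])[C:6](C=C)=[O:4])C)cc(c1)C#N`. C6 carries O4 and a vinyl group, while N3 carries the methyl carbon C1 and C2, a member of a naphthalene ring. That ring bears a cyano group, a methyl group and an aryloxy group, whose chain ends in a uracil ring. What happens here is a turn about the bond from carbon to nitrogen of an N-aryl amide. In the form it leaves C2 stands on the side of O4, and in the form it reaches C1 does. Behind geometries and energies stands OrbMol v2 (a neural network potential).

The forecaster, given only the drawing, took the start to be the less favoured form of this tertiary anilide, with the large ring at C2 beside O4 and the small methyl C1 next to the vinyl group, and reasoned that the pi cloud of the twisted ring repelled the oxygen lone pairs and left the end state a little lower. The partial double bond at C6-N3 seemed weakened, as the nitrogen lone pair was partly shared with an electron-poor aromatic system carrying a cyano group, and the vinyl group competed by conjugating with the carbonyl. The ring at C2 was pictured as standing roughly perpendicular to the amide plane, hemmed in by a hydrogen on each flank, which limited direct conjugation but added ground-state crowding that the saddle point relieved. The gas phase offered no polar stabilisation of the planar amide, and that too pointed to a reduced barrier. The forecaster therefore placed the barrier clearly below that of simple dialkyl amides. At the saddle point the nitrogen was expected to turn pyramidal and its lone pair to leave the carbonyl, which stretched the axis.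

Values are gas-phase electronic energy, measured from the first minimum. The turn demands a climb of 20.3 kcal/mol to the saddle point. The barrier belongs to one initial conformer. End minus start is 0.0 kcal/mol, too little to call one the lower. The guess for the barrier, 12.5 kcal/mol, proved 7.8 kcal/mol too low. The potential imitates ωB97M-V/def2-TZVPD.

The geometry comes next, beginning with the axis. At the transition state C6-N3 comes to 1.45 Å; it is 1.37 Å in the form it leaves and 1.38 Å in the form it reaches. The forecast of 1.44 Å for the axis at the saddle point turned out 0.01 Å too short. The torsions trace the course of the turn. In the form it leaves the torsion O4-C6-N3-C1 is about -170°, at the saddle point 76°, in the form it reaches about 0°. At the transition state the torsion angle O4-C6-N3-C2 comes to -72°; it is about 0° in the form it leaves and about -160° in the form it reaches. At the saddle point C2 and C1 straddle the carbonyl plane and lean toward O4. The atoms around the axis complete the account. At the transition state the total of the bond angles around N3 comes to about 350°; it is 359° in the form it leaves and 357° in the form it reaches. C6-O4 measures 1.21 Å in the transition state, against 1.22 Å in the form it leaves and 1.22 Å in the form it reaches. Only one of the two paths over the top was followed. The last motion belongs to the naphthalene ring. The departure from flat about N3-C2 is about 60° in the form it leaves, about 25° in the transition state and about 65° in the form it reaches. The group joined through N3-C2 turns as well.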